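On seeing the structures, the forecaster thought of a cycloaddition in which a five-membered ring with one oxygen lends its two carbon ends to a double bond of a six-membered ring with two carbonyl groups. The drawn structures are `Br[c:3]1[cH:7][cH:2]o[cH:8]1` and `O=C1C=CC(=O)[C:4](F)=[CH:5]1`, and the product is `O=C1C=CC(=O)[C@@:4]2(F)[C@@H:2]3[CH:7]=[C:3](Br)[C@@H:8](O3)[C@@H:5]12`. As to names, partner A is `Br[c:3]1[cH:7][cH:2]o[cH:8]1`, which bears C2, C3, C7 and C8, and partner B is `O=C1C=CC(=O)[C:4](F)=[CH:5]1`, which bears C4 and C5.

What must change can be read off the drawings. C2-C4 forms and C8-C5 forms. Bromine stands on C3, the neighbour of C8, and fluorine stands on C4. C5 bears a hydrogen and is joined to a carbonyl carbon. In the calculated transition state the reacting atoms form a ring of six atoms, and the path is the exo one.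

How long would each new bond be at the top of the barrier? The forecaster reasoned that fluorine on C4 should push electron density from its lone pairs onto that carbon and should weaken its pull on electrons, a premise that is probably mistaken, since such donation mainly enriches the far carbon, C5, and leaves C4 the more electron-poor end. On that premise, it thought that C5 would be the readier end of the double bond to take up electrons. The forecaster argued that bromine on C3 should enlarge the frontier coefficient at the adjacent terminus C8. From both arguments it expected C8-C5 to be the tighter contact and C2-C4 to be the more stretched one.

How high would the barrier be? The forecaster judged that partner B should be a strong taker of electrons, and that fluorine should add to this. It thought that partner A would be a reluctant diene, and that bromine should make it poorer still. The forecaster assumed that attraction between the two flat rings would help. Weighing these, it expected a barrier of middling height.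

Where on the path would the transition state lie? The forecaster pictured forming bonds that would still be long and rings that would have changed shape only slightly at the top. From that it expected an early transition state.

Now to the calculation, beginning with the geometry. For the bond to the fluorine-bearing carbon, the optimised saddle point has a C2-C4 distance of 2.27 Å at the transition state. On this length, the forecast of 2.45 Å for C2-C4 is 0.18 Å longer than the calculated value.

The other new bond joins the carbon next to the bromine-bearing one to C5. Here the structure shows a C8-C5 distance of 1.94 Å. The forecast of 2.15 Å for C8-C5 is 0.21 Å longer than the calculated value.

What does it cost to bring the two molecules to that geometry? A convention is needed at this point: energies are given in electronic energy at B3LYP-D3(BJ)/def2-TZVP//B3LYP-D3(BJ)/def2-SVP in the gas phase, unless something else is named, and a barrier is counted from the separated molecules. Bending the partners into their shapes at the saddle point takes an electronic distortion energy of partner A of 22.9 kcal/mol at B3LYP-D3(BJ)/def2-SVP in the gas phase and an electronic distortion energy of partner B of 15.5 kcal/mol at B3LYP-D3(BJ)/def2-SVP in the gas phase. Against this stands an electronic interaction energy of -25.0 kcal/mol between the two distorted partners at the transition state at B3LYP-D3(BJ)/def2-SVP in the gas phase.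

How high is the barrier itself? With the basis set of the geometry, the result is a barrier in electronic energy above the separated molecules at B3LYP-D3(BJ)/def2-SVP in the gas phase that comes to 13.5 kcal/mol. The calculation then finds a barrier in electronic energy above the separated molecules at B3LYP-D3(BJ)/def2-TZVP//B3LYP-D3(BJ)/def2-SVP in the gas phase that comes to 17.7 kcal/mol. Set against that figure, the blind forecast of 13.0 kcal/mol for the barrier in electronic energy above the separated molecules at B3LYP-D3(BJ)/def2-TZVP//B3LYP-D3(BJ)/def2-SVP in the gas phase lies 4.7 kcal/mol under the calculated value.

How far have the bonds come when the barrier is crossed? For what comes next, the bond orders are of Wiberg's kind, in the IAO basis and the charges are IAO charges, at B3LYP-D3(BJ)/def2-SVP. In these terms, C2-C4 has covered 37% of the way to its product bond order at the transition state, and C8-C5 has covered 56% of the way to its product bond order. Over both, the two forming bonds have made 46% of their change in bond order on average. Regarding the place of the saddle point on the path, the blind forecast that the transition state would be early does not hold: this is a central transition state.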